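I begin with the drawing, group by group: `C/[N+:4]([CH2-:2])=[CH:7]/[C:6](C)=O.C[Se][CH:1]=[CH2:8]>>C[Se][C@H:1]1[C@@H:7]([C:6](C)=O)[N:4](C)[CH2:2][CH2:8]1`. N4 carries a methyl group and a positive charge. On one side of it sits C2, a methylene end with the negative charge. On the other side sits C7, double-bonded to N4 as drawn and bearing an acetyl group through C6. In the other molecule, C1 carries the methylseleno group and C8 is a plain methylene end.

The step drawn here, read from left to right, is a 1,3-dipolar cycloaddition of an azomethine ylide to an alkene.

Two bonds form, C7-C1 and C2-C8. C1-C8 and N4-C7 each drop to a single bond. The product is drawn with a five-membered ring. I take the exo transition state, with the acetyl carbonyl group s-cis to the N4-C7 double bond.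

What does the forecast make of this? The forecaster reasoned that the acetyl group delocalized the ylide's negative charge. It reasoned that the methylseleno group made the alkene electron-rich. The forecaster judged the pairing a moderate electronic match, and that the barrier should reflect that match. The forecaster reasoned that trading two pi bonds for two sigma bonds would release a lot of energy. It expected conjugation in the ylide to trim that release somewhat.

Now I need an energy. Barriers are counted from the separated molecules; unless something else is named they are given in electronic energy, in the gas phase, at ωB97M-V/def2-TZVP//B3LYP-D3(BJ)/def2-SVP. The calculation gives a 5.4 kcal/mol barrier in electronic energy above the separated molecules at ωB97M-V/def2-TZVP//B3LYP-D3(BJ)/def2-SVP in the gas phase. The blind forecast of 9.5 kcal/mol for the barrier in electronic energy above the separated molecules at ωB97M-V/def2-TZVP//B3LYP-D3(BJ)/def2-SVP in the gas phase was 4.1 kcal/mol too high.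

I keep this saddle point and change the kind of energy, one step at a time. With zero-point energy in the count, I have a 6.8 kcal/mol barrier in electronic energy with zero-point energy above the separated molecules at ωB97M-V/def2-TZVP//B3LYP-D3(BJ)/def2-SVP in the gas phase.

The enthalpy of activation is the heat that must go in, at constant pressure, to bring the reactants to the transition state. Here I find a 6.2 kcal/mol barrier in enthalpy above the separated molecules at ωB97M-V/def2-TZVP//B3LYP-D3(BJ)/def2-SVP in the gas phase.

Free energy is the next kind, and the calculation has a 20.3 kcal/mol barrier in free energy (harmonic, 1 atm) above the separated molecules at ωB97M-V/def2-TZVP//B3LYP-D3(BJ)/def2-SVP in the gas phase. A different treatment of the low modes brings a 20.7 kcal/mol barrier in free energy (low modes after Grimme, 1 atm) above the separated molecules at ωB97M-V/def2-TZVP//B3LYP-D3(BJ)/def2-SVP in the gas phase. A change of standard state gives an 18.4 kcal/mol barrier in free energy (harmonic, 1 M) above the separated molecules at ωB97M-V/def2-TZVP//B3LYP-D3(BJ)/def2-SVP in the gas phase. Both changes at once give an 18.8 kcal/mol barrier in free energy (low modes after Grimme, 1 M) above the separated molecules at ωB97M-V/def2-TZVP//B3LYP-D3(BJ)/def2-SVP in the gas phase.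

Where does the count start? So far my zero has been the separated molecules. The complex of the two partners is the other starting point. From that complex I get an 11.7 kcal/mol barrier in electronic energy above the complex of the two partners at ωB97M-V/def2-TZVP//B3LYP-D3(BJ)/def2-SVP in the gas phase. The free-energy count from there has a 15.4 kcal/mol barrier in free energy (harmonic, 1 M) above the complex of the two partners at ωB97M-V/def2-TZVP//B3LYP-D3(BJ)/def2-SVP in the gas phase.

One further figure measures the distance between the two zeros. Counted from the complex of the two partners the barrier in electronic energy at B3LYP-D3(BJ)/def2-SVP in the gas phase is 9.2 kcal/mol higher than counted from the separated molecules. The depth of the complex is no sharp number here: in a double-zeta basis close partners borrow each other's basis functions, and that lowers both the complex and the transition state by a few kcal/mol against the separated molecules.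

Now I go on to where the step leads. The step has a -45.4 kcal/mol reaction energy in electronic energy between the minima at the two ends of the path at ωB97M-V/def2-TZVP//B3LYP-D3(BJ)/def2-SVP in the gas phase. I also note a -37.3 kcal/mol reaction energy in electronic energy between the minima at the two ends of the path at B3LYP-D3(BJ)/def2-SVP in the gas phase. The step shows a -56.4 kcal/mol reaction energy in electronic energy between the separate, relaxed molecules of the two sides at ωB97M-V/def2-TZVP//B3LYP-D3(BJ)/def2-SVP in the gas phase. The blind forecast of -44.0 kcal/mol for the reaction energy in electronic energy between the separate, relaxed molecules of the two sides at ωB97M-V/def2-TZVP//B3LYP-D3(BJ)/def2-SVP in the gas phase was 12.4 kcal/mol too high.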